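At the reactant end of the path stands `CC[C:9](C1CC1)=[O+:7][BH3-:1]`. Oxygen O7 is joined to boron B1 by a single bond and to carbon C9 by a double bond, so O7 bears a formal positive charge and B1 a formal negative one. C9 carries an ethyl group and a cyclopropyl ring, a ring of three carbons, while B1 carries H1 and two other hydrogens. The whole change is drawn as `CC[C:9](C1CC1)=[O+:7][BH3-:1]>>CC[C@@H:9](C1CC1)[O:7][BH2:1]`. The step drawn here, read from left to right, is a hydride shift from boron to carbon in the Lewis adduct of a borane and a carbonyl compound. Comparing the two sides of the drawing gives the list of changes. H1 is bound to B1 on the left and to C9 on the right, so H1-C9 forms and B1-H1 breaks. C9-O7 drops to a single bond. B1 goes from four neighbours on the left to three on the right, and C9 from three neighbours to four. On the right C9 holds four different groups, namely the former H1, O7, the ethyl group and the cyclopropyl ring, so it is a stereocentre. B1 keeps O7 and its two other hydrogens, and neither B1 nor O7 bears a formal charge on the right. The ethyl group and the cyclopropyl ring appear unchanged on both sides. What the drawing leaves open concerns energies and bond orders. The level is B3LYP-D3(BJ)/def2-SVP in the gas phase and the energies are given in electronic energy, unless something else is named; a barrier is counted from the minimum at the reactant end of the path. Bond orders are Wiberg bond orders in the IAO basis. How high is the barrier that H1 has to pass on its way from B1 to C9? The calculation finds a barrier in electronic energy above the minimum at the reactant end of the path at B3LYP-D3(BJ)/def2-SVP in the gas phase that comes to 15.1 kcal/mol. Beside it stands a barrier in electronic energy above the minimum at the reactant end of the path at ωB97M-V/def2-TZVP//B3LYP-D3(BJ)/def2-SVP in the gas phase that comes to 12.9 kcal/mol. Where on the path does the transition state lie? The transition state lies at 11% of the stretch of the path in which the bonds change. How far have the bond changes come there? Judged by how far the bond changes have come, the transition state is early. The atom to watch is H1, with its partners C9 and B1: at 11% of the stretch of the path in which the bonds change the electronic energy at B3LYP-D3(BJ)/def2-SVP in the gas phase is 15.1 kcal/mol above the minimum at the reactant end of the path, with H1-C9 at 1.97 Å (bond order 0.09), B1-H1 at 1.25 Å (0.83). How many stages does the path pass through? The path has a single stage. Next in view are H1-C9 and B1-H1 once again: at 74% of the stretch of the path in which the bonds change the electronic energy at B3LYP-D3(BJ)/def2-SVP in the gas phase is 4.1 kcal/mol below the minimum at the reactant end of the path, with H1-C9 at 1.14 Å (bond order 0.78), B1-H1 at 1.76 Å (0.12). At 74% of that stretch the path is not yet at its end: the energy there lies 25.1 kcal/mol above the minimum at the product end of the path. The step as drawn has a reaction energy of -29.2 kcal/mol in electronic energy between the minima at the two ends of the path at B3LYP-D3(BJ)/def2-SVP in the gas phase.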